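Take the two molecules as drawn, and tell me what sits where. You have the azide `COC(=O)[N:5]=[N+:6]=[N-:4]` and the alkyne `Fc1ccc([C:3]#[CH:1])cc1`. N5 carries the ester group, N6 stands in the middle of the chain, and N4 is the bare end. On the alkyne, C3 carries the fluorophenyl ring and C1 carries a hydrogen.

How can these two meet? Each end of the azide must find an end of the triple bond, and there are two ways to do that. One way is `COC(=O)[N:5]=[N+:6]=[N-:4].Fc1ccc([C:3]#[CH:1])cc1>>COC(=O)[n:5]1[n:6][n:4][cH:1][c:3]1-c1ccc(F)cc1`. Its new bonds are N5-C3 and N4-C1, and this substituted carbon at substituted nitrogen path leads to `COC(=O)n1nncc1-c1ccc(F)cc1`. The other way is `COC(=O)[N:5]=[N+:6]=[N-:4].Fc1ccc([C:3]#[CH:1])cc1>>COC(=O)[n:5]1[n:6][n:4][c:3](-c2ccc(F)cc2)[cH:1]1`. Its new bonds are N5-C1 and N4-C3, and this substituted carbon at terminal nitrogen path leads to `COC(=O)[n:5]1[cH:1][c:3](-c2ccc(F)cc2)[n:4][n:6]1`. In the drawn products, N5 is bonded directly to C3 on the one path, while C1 stands between them on the other.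

What would you expect from the structures alone? The forecaster reasoned that the ester group would drain electron density from the azide. It thought that the filled orbital of the alkyne would then meet the empty orbital of the azide. That alkyne orbital was expected to be largest on C1, and the azide orbital was expected to sit mainly on N4. The forecaster reasoned that this should pair N4 with C1 and leave positive character on C3 to spread into the fluorophenyl ring. That pairing would commit the system to closing C3 onto N5. Against this, the ester group and the ring would end up on adjacent ring positions, and that closeness should carry a penalty. The forecaster judged that this penalty would be smaller than the electronic gain. So the forecaster expected that the substituted carbon at substituted nitrogen path would have the lower barrier.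

Now for the energies. Energies are given in electronic energy at ωB97M-V/def2-TZVP//B3LYP-D3(BJ)/def2-SVP in the gas phase and a barrier is counted from the separated molecules, unless something else is named. The blind forecast that the substituted carbon at substituted nitrogen path would have the lower barrier does not hold: the barrier in electronic energy above the separated molecules at ωB97M-V/def2-TZVP//B3LYP-D3(BJ)/def2-SVP in the gas phase on the substituted carbon at substituted nitrogen path, 20.9 kcal/mol, and that on the substituted carbon at terminal nitrogen path, 21.8 kcal/mol, are about the same.

How far apart are the two barriers? The barrier in electronic energy above the separated molecules at ωB97M-V/def2-TZVP//B3LYP-D3(BJ)/def2-SVP in the gas phase of the substituted carbon at terminal nitrogen path and that of the substituted carbon at substituted nitrogen path lie 0.9 kcal/mol apart, which counts as about the same. The substituted carbon at substituted nitrogen path and the substituted carbon at terminal nitrogen path lie too close to name a winner.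

What do the transition states look like? A word on terms before you read them: by bond order is meant the Wiberg bond order in the IAO basis, by charge the IAO charge, at B3LYP-D3(BJ)/def2-SVP. Follow the new bonds one path at a time: N5-C3 has made 17% of its change in bond order at the transition state of the substituted carbon at substituted nitrogen path, and N4-C1 has made 28% of its change in bond order. Turn now to the other path, where N5-C1 has made 22% of its change in bond order at the transition state of the substituted carbon at terminal nitrogen path, and N4-C3 has made 22% of its change in bond order. N5-C1 and N4-C3 are about equally far along at the transition state of the substituted carbon at terminal nitrogen path. Where on the path do these saddle points stand? The transition state is early in both paths.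

Now look at the atom that bears the ester group: the charge on N5 at the transition state of the substituted carbon at substituted nitrogen path, -0.24 e, is more negative than that at the transition state of the substituted carbon at terminal nitrogen path, -0.21 e. The bare end of the azide comes next: the charge on N4 at the transition state of the substituted carbon at substituted nitrogen path, -0.11 e, and that at the transition state of the substituted carbon at terminal nitrogen path, -0.11 e, are about the same.

Another pair of barriers belongs here: the barrier in electronic energy above the separated molecules at B3LYP-D3(BJ)/def2-SVP in the gas phase on the substituted carbon at terminal nitrogen path, 15.0 kcal/mol, is higher than that on the substituted carbon at substituted nitrogen path, 13.7 kcal/mol. And the products? In the calculation, the reaction energy in electronic energy between the separate, relaxed molecules of the two sides at ωB97M-V/def2-TZVP//B3LYP-D3(BJ)/def2-SVP in the gas phase on the substituted carbon at terminal nitrogen path, -67.6 kcal/mol, is lower than that on the substituted carbon at substituted nitrogen path, -63.1 kcal/mol.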